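`[H]/N=[C:4](/N)[C:2](N)(N)[C-:1]=[NH2+:5]`

Let us start with the ring of three atoms, C1, C2 and C4, in which the bonds change at the saddle point. We draw the starting structure as `[H]/N=[C:4](/N)[C:2](N)(N)[C-:1]=[NH2+:5]`. C2 carries two amino groups and holds the amidine carbon C4 on one side and the formally anionic C1 on the other. C1 is drawn with a double bond to N5, which bears the positive charge. In the product, `[H]/N=[C:4](/N)[C:1]([NH2:5])=[C:2](N)N`, the amidine carbon sits on C1. So C1-C4 forms and C2-C4 breaks, the amidine group walking from one carbon to its neighbour. Along the way C1-C2 rises to a double bond and C1-N5 drops to a single bond, and the formal charges are gone from the drawing.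

We have one set of stationary points, the saddle point and the minima on both sides of it, optimised at B3LYP-D3(BJ)/def2-SVP; the remaining levels are single points on those structures. Two questions go on the board. How high is the climb to this saddle point? And how much does that number move when we change the functional and the basis set, or take the dispersion term away?

A word on conventions, then the energies: what follows is electronic energy at B3LYP-D3(BJ)/def2-SVP in the gas phase wherever nothing else is named, with each barrier counted from the minimum at the reactant end of the path.

For the climb, with the saddle point and the minima on both sides kept as optimised at B3LYP-D3(BJ)/def2-SVP, the barrier in electronic energy above the minimum at the reactant end of the path in the gas phase comes to 28.2 kcal/mol at B3LYP/def2-SVP, 29.3 kcal/mol at M06-2X/def2-TZVP and 28.5 kcal/mol at B3LYP-D3(BJ)/def2-SVP.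

The reaction energies get their own corner of the board. At the geometry's own level the calculation gives a reaction energy of -45.2 kcal/mol in electronic energy between the minima at the two ends of the path at B3LYP-D3(BJ)/def2-SVP in the gas phase. Leaving the dispersion term off, we get a reaction energy of -45.9 kcal/mol in electronic energy between the minima at the two ends of the path at B3LYP/def2-SVP//B3LYP-D3(BJ)/def2-SVP in the gas phase. With the other functional and basis set the calculation gives a reaction energy of -42.3 kcal/mol in electronic energy between the minima at the two ends of the path at M06-2X/def2-TZVP//B3LYP-D3(BJ)/def2-SVP in the gas phase.

Now the shifts in the barrier against the geometry's own level. For the dispersion term, the calculation says that at B3LYP-D3(BJ)/def2-SVP, in electronic energy, the D3(BJ) dispersion term moves the barrier, counted from the minimum at the reactant end of the path, by 0.3 kcal/mol, which counts as about the same. For the change of functional and basis set, it says that going from B3LYP-D3(BJ)/def2-SVP to M06-2X/def2-TZVP//B3LYP-D3(BJ)/def2-SVP, in electronic energy in the gas phase, moves the barrier, counted from the minimum at the reactant end of the path, by 0.8 kcal/mol, which counts as about the same.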